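Start with what the drawing of `CC[C:8]1=[CH:3][CH2:6][C:9](=O)[O:1][C@@H:5]1c1ccccc1` shows for certain. It is a six-membered ring with an ester group built into it and one carbon-carbon double bond. Now the atoms. O1 sits between C9, the carbonyl carbon, and C5. C5 carries the phenyl group and one hydrogen. Next to C5 stands C8, which carries the ethyl group and is double-bonded to C3. C6 is the methylene group that links C3 to C9.

What has to happen for carbon dioxide to leave? The two paths are written `CC[C:8]1=[CH:3][CH2:6][C:9](=O)[O:1][C@@H:5]1c1ccccc1>>CC/[C:8]([CH:3]=[CH2:6])=[CH:5]\c1ccccc1.O=[C:9]=[O:1]` and `CC[C:8]1=[CH:3][CH2:6][C:9](=O)[O:1][C@@H:5]1c1ccccc1>>CC/[C:8]([CH:3]=[CH2:6])=[CH:5]/c1ccccc1.O=[C:9]=[O:1]`. Both change the same bonds. C6-C9 breaks and C5-O1 breaks. C6-C3 rises to a double bond and C8-C5 rises to a double bond, C3-C8 drops to a single bond, and O1-C9 rises to a double bond. The fork therefore lies in no bond at all. It lies in the name of the product: the E-alkene `[CH2:6]=[CH:3]/[C:8](=[CH:5]/c1ccccc1)CC` or the Z-alkene `[CH2:6]=[CH:3]/[C:8](=[CH:5]\c1ccccc1)CC`, two forms that are told apart at the new double bond between C8 and C5.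

A drawing fixes which bonds change, and there its authority ends. A sceptic has to ask several things in turn. How far have the two breaking bonds stretched at each transition state? Which of the two has moved further? How high is each barrier, counted from the one shared reactant? And what, in numbers, separates the two transition states?

Progress of a bond needs a yardstick, and by bond order is meant the Wiberg bond order in the IAO basis, at B3LYP-D3(BJ)/def2-SVP. Take the E-alkene path. The optimised structure has C6-C9 at 1.73 Å and C5-O1 at 2.24 Å at the E-alkene transition state. Two lengths of two different kinds of bond still leave the question of progress open. Which bond has moved further? C5-O1 is further along than C6-C9 at the E-alkene transition state.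

The Z-alkene path gets the same two checks. In the calculation it has C6-C9 at 1.77 Å and C5-O1 at 2.28 Å at the Z-alkene transition state. As for the progress of the two bonds, at the Z-alkene transition state, C6-C9 is less advanced than C5-O1. Where along the reaction do these two saddle points lie? The transition state is central in both paths.

Heights need a common zero, and barriers are counted from the reactant at its lowest located minimum; unless something else is named they are given in electronic energy, in the gas phase, at ωB97M-V/def2-TZVP//B3LYP-D3(BJ)/def2-SVP. The two ends of the reaction deserve a look before the tops do. How do the product sides compare? The reaction energy in electronic energy between the separate, relaxed molecules of the two sides at ωB97M-V/def2-TZVP//B3LYP-D3(BJ)/def2-SVP in the gas phase on the E-alkene path, 2.6 kcal/mol, and that on the Z-alkene path, 3.1 kcal/mol, are about the same.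

And the barriers themselves, which the structures alone can never supply? Going from the E-alkene path to the Z-alkene path raises the barrier in electronic energy above the reactant at its lowest located minimum at ωB97M-V/def2-TZVP//B3LYP-D3(BJ)/def2-SVP in the gas phase by 4.5 kcal/mol, from 42.2 kcal/mol to 46.7 kcal/mol. As for the verdict, the E-alkene path is favoured over the Z-alkene path, of the paths computed.

What, then, sets the two transition states apart? Begin with the breaking carbon-carbon bond: C6-C9 at the Z-alkene transition state, 1.77 Å, is longer than that bond at the E-alkene transition state, 1.73 Å. Turn to the breaking carbon-oxygen bond: C5-O1 at the E-alkene transition state, 2.24 Å, is shorter than that bond at the Z-alkene transition state, 2.28 Å. Do the two paths part in how far their bonds have changed overall, or in how evenly? The two paths are about the same in the mean share of their change in bond order that the two breaking bonds have made and the synchronicity, all at the transition state.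

One check remains, on the method that supplied the geometries. How do the two barriers read there? The barrier in electronic energy above the reactant at its lowest located minimum at B3LYP-D3(BJ)/def2-SVP in the gas phase on the E-alkene path, 35.2 kcal/mol, is lower than that on the Z-alkene path, 38.6 kcal/mol.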